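`[CoH:4]<-1(<-[C-]#[O+])(<-[CH2:2]=[CH:3]1CNC(N1[C@@H](c2ccccc2)CC(c2occc2)=N1)=S)(<-[C-:1]#[O+])<-[P:5](C)(c1ccccc1)C`

Next to Co4 sit H4 and the side-on alkene C2-C3, and those are the atoms we watch. C2 is a terminal methylene, while C3 carries a chain that ends in a thiourea. The other nitrogen of that thiourea belongs to a pyrazoline ring bearing a phenyl group and a furan ring. Let us put the whole step on the board.

`[CoH:4]<-1(<-[C-]#[O+])(<-[CH2:2]=[CH:3]1CNC(N1[C@@H](c2ccccc2)CC(c2occc2)=N1)=S)(<-[C-:1]#[O+])<-[P:5](C)(c1ccccc1)C>>[Co:4]([CH2:2][CH2:3]CNC(=S)N1[C@H](CC(c2occc2)=N1)c1ccccc1)(<-[C-]#[O+])(<-[C-:1]#[O+])<-[P:5](C)(C)c1ccccc1`

We begin with the starting complex. At the start Co4 holds dimethylphenylphosphine and two carbon monoxide ligands. The thiourea sulfur and the furan oxygen stay off the metal in both drawings, and C2 remains on Co4 as the alkyl carbon. The change drawn is an insertion of an alkene into a cobalt-hydrogen bond that gives the linear alkyl. C3-H4 forms while Co4-H4 and Co4-C3 turn into an agostic contact.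

The drawing gives us connections alone, and it leaves several things open. Which spin state are we on? How does the alkene lie against the bond from Co4 to H4 as the hydrogen sets off? Does the phosphorus keep its place on the metal? Does the metal let go of H4 altogether once C3 has it? And what does the climb cost?

A neural network potential named OrbMol v2 gave energies and geometries; OrbMol v2 imitates ωB97M-V/def2-TZVPD, and a small network trained at this level on similar steps corrected geometries and energies alike. The complex was treated as a singlet at all three points.

Let us begin with the alkene. The alkene starts turned across the bond from Co4 to H4 and has not fully lined up at the saddle point. Now we follow the carbons. C3-C2 is 1.40 Å in the first minimum, 1.41 Å in the transition state and 1.49 Å in the second minimum. Co4-C2 passes from 2.04 Å in the transition structure to 1.96 Å in the second minimum.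

Then we turn to the hydrogen in flight. At the transition state C3-H4 is 1.61 Å, in the second minimum 1.18 Å. The metal's side of the ledger comes next. Co4-H4 is 1.47 Å in the first minimum, 1.49 Å at the saddle point and 1.70 Å in the second minimum. Co4-C3 runs from 2.04 Å through 2.08 Å in the transition structure to 2.19 Å. With those rows written out, our question about the metal has its answer. At the end H4 and C3 are held by Co4 in an agostic contact, which the drawing leaves out.

The phosphorus question comes next. On Co4, P5 starts beside H4, and at the end it still stands beside H4. Co4-P5 is 2.16 Å in the first minimum, 2.22 Å at the saddle point and 2.24 Å in the second minimum. One ligand remains to read. In the first minimum Co4-C1 is 1.81 Å, at the transition state 1.77 Å, in the second minimum 1.75 Å.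

Now for the cost. Barriers count from the first minimum, as gas-phase electronic energy. We read a 9.4 kcal/mol barrier off the board. A single starting conformer underlies the barrier. The second minimum sits 2.7 kcal/mol above the first, leaving an activation barrier of 6.7 kcal/mol for the way back.

We add some notes in the margin. Zero-point energy is left out of the electronic energies, while a hydrogen moves in this step. Only this one step of the cycle was calculated. Two further notes finish the board. Forms with the ligands rearranged were not computed. No other reactive group of the molecule was examined.

The drawing fixed which carbon ends on cobalt, and the calculation did not choose it.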